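`CS[C@@H]1C[C@H:3]2[C:6](=O)[O:1][C@@H:2]1[CH:5]=[CH:4]2`

The bonds that have to break are C3-C6 and C2-O1, in the reaction `CS[C@@H]1C[C@H:3]2[C:6](=O)[O:1][C@@H:2]1[CH:5]=[CH:4]2>>O=[C:6]=[O:1].CS[C@@H]1C[CH:3]=[CH:4][CH:5]=[CH:2]1`. As drawn, from left to right, this step is a retro-Diels-Alder loss of carbon dioxide from the bicyclic adduct of a 2-pyrone and an alkene. The reactant is a bicyclic lactone whose bridgehead carbons, C2 and C3, are linked by three bridges of two atoms each. One bridge is the ester unit: C6 bears the carbonyl oxygen and is bonded to C3 and to O1, and O1 is bonded to C2. The second bridge is the alkene, with C5 on C2, C4 on C3 and a double bond between them. The third is saturated: a methylene group on C3 and, on C2, a carbon bearing the methylthio group. Each bridgehead also carries one hydrogen. In the same step, C6 and O1 leave as carbon dioxide, and O1-C6 rises to a double bond. The six-membered carbocycle that remains is a conjugated diene: C3-C4 and C5-C2 rise to double bonds, and C4-C5 drops to a single bond. In this class one molecule passes through the saddle point; level, geometries and harmonic frequencies: B3LYP-D3(BJ)/def2-SVP, gas phase; both barriers count from the reactant at its lowest located minimum. To the electronic barrier is added the change in zero-point energy, the energy that a molecule's vibrations keep even at absolute zero. This step's barrier: 29.6 kcal/mol in electronic energy, 27.2 kcal/mol with zero-point energy; the correction is -2.4 kcal/mol. Over 413 counted steps of the class: a median correction of -2.6 kcal/mol, -2.7 kcal/mol to -2.4 kcal/mol for four in five; this step's correction lies at the upper end of that range. The electronic barrier of a further step, lowered by 2.6 kcal/mol, estimates the barrier with zero-point energy; the margin, 0.2 kcal/mol, was enough for at least four in five counted steps. On this step the rule predicts 27.0 kcal/mol, the calculation finds 27.2 kcal/mol, 0.2 kcal/mol away, inside the margin. On the same geometries the more reliable ωB97M-V/def2-TZVP gives this step an electronic barrier of 37.3 kcal/mol.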